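Describe the path of the loss of sulfur dioxide from the sultine `C[C@H:2]1[CH:8]=[CH:4][CH2:7][O:9][S@:5]1=O`, and state where the transition state lies and how high the barrier is.

The ring of atoms in which the bonds change has six members, which run C2, C8, C4, C7, O9, S5 and back to C2. With the labels in place, the reaction as drawn is `C[C@H:2]1[CH:8]=[CH:4][CH2:7][O:9][S@:5]1=O>>C/[CH:2]=[CH:8]\[CH:4]=[CH2:7].O=[S:5]=[O:9]`. As drawn, from left to right, this step is a retro-hetero-Diels-Alder loss of sulfur dioxide from a sultine to a diene.

In the reactant, C2 carries the methyl group and is bonded to S5, and S5 carries the other oxygen atom, doubly bonded and outside the ring, and is bonded to O9. O9 is bonded to C7, a methylene carbon, and the ring's carbon-carbon double bond lies between C8 and C4. The two bonds that tie the sulfur dioxide unit to the carbon chain are C2-S5 and C7-O9, and both break in this step. Of the bonds that stay, C2-C8 rises to a double bond, C4-C7 rises to a double bond, C8-C4 drops to a single bond and O9-S5 rises to a double bond. The atoms C2, C8, C4 and C7 end up in the diene `[CH2:7]=[CH:4]/[CH:8]=[CH:2]\C`, with the methyl group still on C2, and S5 leaves with both its oxygen atoms as `O=S=O`.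

Now for the path. The level is B3LYP-D3(BJ)/def2-SVP in the gas phase and the energies are given in electronic energy, unless something else is named; a barrier is counted from the minimum at the reactant end of the path. By bond order is meant the Wiberg bond order in the IAO basis, by charge the IAO charge. Along the path the bonds change in one stage.

The bonds to look at are C2-S5 and C7-O9: at 49% of the stretch of the path in which the bonds change the electronic energy at B3LYP-D3(BJ)/def2-SVP in the gas phase is 23.3 kcal/mol above the minimum at the reactant end of the path, with C2-S5 at 2.45 Å (bond order 0.38), C7-O9 at 1.84 Å (0.53). Where does the transition state lie? The transition state comes at 52% of the stretch of the path in which the bonds change. How far have the bond changes come at that point? Judged by how far the bond changes have come at the transition state, 56% on average (under 40% early, over 60% late), the transition state is central; the per cent of the stretch says where it lies on the way, which is another measure. How high is the barrier? The path carries a 23.5 kcal/mol barrier in electronic energy above the minimum at the reactant end of the path at B3LYP-D3(BJ)/def2-SVP in the gas phase. Beside it stands a 32.3 kcal/mol barrier in electronic energy above the minimum at the reactant end of the path at ωB97M-V/def2-TZVP//B3LYP-D3(BJ)/def2-SVP in the gas phase.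

The atoms to look at next are C2 and S5, and C7 and O9: at 97% of the stretch of the path in which the bonds change the electronic energy at B3LYP-D3(BJ)/def2-SVP in the gas phase is 12.3 kcal/mol above the minimum at the reactant end of the path, with C2-S5 at 2.81 Å (bond order 0.09), C7-O9 at 2.55 Å (0.06). At 97% of that stretch the path is not yet at its end: the energy there lies 3.9 kcal/mol above the minimum at the product end of the path. The calculation gives a reaction energy in electronic energy between the minima at the two ends of the path at B3LYP-D3(BJ)/def2-SVP in the gas phase that comes to 8.4 kcal/mol.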